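`C[C:3](C)=[N+:4](Cc1ccccc1)[BH3-:5]>>C[CH:3](C)[N:4](Cc1ccccc1)[BH2:5]`

`CC(C)(C)[N+:4]([BH3-:5])=[C:3](C)C>>CC(C)(C)[N:4]([BH2:5])[CH:3](C)C`

The two reactions drawn here belong to one class: read from left to right, each is a hydride shift from boron to carbon in the Lewis adduct of a borane and an imine.

Both reactions share one reacting core. C3 carries two methyl groups and is doubly bonded to N4, N4 is singly bonded to B5, and B5 carries three hydrogens, among them H5. As drawn, N4 bears a formal positive charge and B5 a formal negative charge. The atoms B5, N4 and C3 make a chain, and H5 passes from one end of it to the other. In each reaction the bond H5-C3 forms and the bond B5-H5 breaks, while C3-N4 drops to a single bond. The one group that is changed stands on N4. The benzyl member has a benzyl group there, a methylene carbon bonded to N4 and bearing a phenyl ring. The tert-butyl member has a tert-butyl group there, a carbon bonded to N4 and bearing three methyl groups. N4 keeps its three neighbours and is bonded to both atoms that exchange H5, which places the changed group next to the reacting atoms. Each product has no formal charges: N4 carries the group of its member, an isopropyl group built on C3, and a boron with two hydrogens.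

One set of geometries, from B3LYP-D3(BJ)/def2-SVP, serves both levels; every barrier below is an electronic energy in the gas phase; gaps of 1.0 kcal/mol or less are left uncalled; either member's barrier starts from the reactant at its lowest located minimum.

The benzyl member comes to a barrier of 27.2 kcal/mol at B3LYP-D3(BJ)/def2-SVP, the tert-butyl member to one of 21.2 kcal/mol; the tert-butyl member's is the lower by 6.0 kcal/mol.

The barriers at B3LYP-D3(BJ)/def2-TZVP are 27.1 kcal/mol for the benzyl member and 21.4 kcal/mol for the tert-butyl member; the tert-butyl member's is the lower by 5.7 kcal/mol.

From B3LYP-D3(BJ)/def2-SVP to B3LYP-D3(BJ)/def2-TZVP the benzyl member's barrier moves by -0.1 kcal/mol and the tert-butyl member's by +0.2 kcal/mol; taken as the tert-butyl member's barrier less the benzyl member's, the gap is -6.0 kcal/mol at B3LYP-D3(BJ)/def2-SVP and -5.7 kcal/mol at B3LYP-D3(BJ)/def2-TZVP, a move of 0.3 kcal/mol.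

Across 115 counted pairs of 80 reactions in this class, a barrier's move has a median size of 0.3 kcal/mol, a gap's move one of 0.3 kcal/mol, and eight of ten gaps move by no more than 0.6 kcal/mol; counted over the 75 pairs whose gap is called at B3LYP-D3(BJ)/def2-SVP: the same order at B3LYP-D3(BJ)/def2-TZVP in 72, the other order in none, too close to call in 3; the count holds this pair too.

Where a further pair of the class comes in, carry the gap over from B3LYP-D3(BJ)/def2-SVP to B3LYP-D3(BJ)/def2-TZVP unchanged and allow 0.6 kcal/mol, which covers eight cases of ten; against a gap's 0.3 kcal/mol, a barrier's own median move is 0.3 kcal/mol: no more; these numbers leave aside how near either level comes to the truth.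

This pair's own move of the gap, 0.3 kcal/mol, lies within the 0.6 kcal/mol of eight in ten; and the order stands: the lower barrier is the tert-butyl member's at B3LYP-D3(BJ)/def2-SVP and at B3LYP-D3(BJ)/def2-TZVP.

How often such an estimate holds was counted on some computed cases of the class; for further cases it may hold less often.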